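`C/[N:5]=[N+:4](\C)[N-:7]C(=O)C(F)(F)F.N#CC[CH:3]=[CH2:1]>>C[N:5]1[N:4](C)[N:7](C(=O)C(F)(F)F)[CH2:1][C@H:3]1CC#N`

`C/[N:5]=[N+:4](\C)[N-:7]C(=O)C(F)(F)F.COC(=O)[CH:3]=[CH2:1]>>COC(=O)[C@H:3]1[N:5](C)[N:4](C)[N:7](C(=O)C(F)(F)F)[CH2:1]1`

The pair shown is made of two reactions of a single class: each time, from left to right as drawn, a 1,3-dipolar cycloaddition of an azimine to an alkene.

In the cyanomethyl member and the methoxycarbonyl member alike, the left-hand side holds the same azimine, a chain of the three nitrogen atoms N5, N4 and N7. N5 carries a methyl group and is doubly bonded to N4, which carries the second methyl group and the formal positive charge. N7, singly bonded to N4, carries the formal negative charge and a trifluoroacetyl group. The partner on that side is in each case an alkene, whose double bond joins C3 to the terminal methylene carbon C1. The right-hand side of each reaction is a single molecule, a saturated five-membered ring of N5, N4, N7, C1 and C3, and it carries no formal charges. Two bonds are new there: N5-C3 forms, and N7-C1 forms. C3-C1 drops to a single bond. N5-N4 drops to a single bond.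

The two members differ in one group, and it stands on C3 on both sides. C3 is itself an atom whose bonds change: an alkene carbon on the left-hand side, a ring carbon bonded to N5 and C1 on the right-hand side. In the cyanomethyl member a methylene carbon is attached to C3, and this carbon bears the cyano group. In the methoxycarbonyl member the carbonyl carbon of the ester group is attached directly to C3.

Structures are not part of the comparison: reactants and products are those optimised at B3LYP-D3(BJ)/def2-SVP for both levels; neither the kind of energy nor the medium changes: each number is an electronic reaction energy in the gas phase; lower means further towards the negative; at 1.0 kcal/mol or less apart, two reaction energies are too close to call; right-hand side less left-hand side, taken between the separate, relaxed molecules of the two sides: that is either member's reaction energy.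

The cyanomethyl member's reaction energy at M06-2X/def2-TZVP amounts to -45.3 kcal/mol, the methoxycarbonyl member's to -42.3 kcal/mol: the cyanomethyl member is lower in reaction energy by 3.0 kcal/mol.

At ωB97M-V/def2-TZVP the reaction energy of the cyanomethyl member is -47.1 kcal/mol and that of the methoxycarbonyl member -44.2 kcal/mol; the difference comes to 2.9 kcal/mol, and the lower value belongs to the cyanomethyl member.

The methoxycarbonyl member's reaction energy less the cyanomethyl member's equals the energy of an exchange on paper, in which the methoxycarbonyl member's reaction runs forwards and the cyanomethyl member's backwards.

The step from M06-2X/def2-TZVP to ωB97M-V/def2-TZVP changes the reaction energy of the cyanomethyl member by -1.8 kcal/mol and that of the methoxycarbonyl member by -1.9 kcal/mol: the difference goes from +3.0 kcal/mol to +2.9 kcal/mol, a change of 0.1 kcal/mol.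

For 300 counted pairs from 222 reactions of the class, one reaction energy shifts by 2.0 kcal/mol and a pair's difference by 0.4 kcal/mol (median sizes); in eight pairs out of ten the difference changes by 0.7 kcal/mol at most; a lower member is named at M06-2X/def2-TZVP in 226 pairs; at ωB97M-V/def2-TZVP that member stays lower in 219, gives way in none, and the call is too close in 7; this pair was itself counted for the class.

If a further pair from the class is to be judged, take the difference at ωB97M-V/def2-TZVP to be its value at M06-2X/def2-TZVP: within 0.7 kcal/mol of that value eight times out of ten; in 219 of the 226 ranked pairs the lower member stays the same; single reaction energies are shifted at least twice as much, 2.0 kcal/mol against 0.4 kcal/mol in the median; the 0.7 kcal/mol reflects how the differences scatter, not how accurate either level is.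

This pair's own difference changes by 0.1 kcal/mol between the two settings, within the rule's 0.7 kcal/mol; the ranking is the same both times: the cyanomethyl member lies lower at M06-2X/def2-TZVP and at ωB97M-V/def2-TZVP.

How often such an estimate holds was counted on some computed cases of the class; for further cases it may hold less often.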